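`C[C:7](C)=[S+:9][O-:8].c1coc([C:1]2=[CH:6]CCC2)n1`

On one side of the drawing, C7 carries two methyl groups and is doubly bonded to S9, which bears a formal positive charge and is joined to O8, which bears a formal negative one. On the other side, C1 and C6 share the double bond of a five-membered carbon ring. C1 carries an oxazole ring, attached through the ring carbon between oxygen and nitrogen, and C6 carries one hydrogen. The step as drawn is `C[C:7](C)=[S+:9][O-:8].c1coc([C:1]2=[CH:6]CCC2)n1>>C[C:7]1(C)[S:9][O:8][C@@:1]2(c3ncco3)CCC[C@@H:6]12`. As drawn, from left to right, this step is a 1,3-dipolar cycloaddition of a sulfine (a thiocarbonyl oxide) to an alkene. C7-C6 and O8-C1 are the new bonds, while C7-S9 and C6-C1 each drop to a single bond. A new five-membered ring closes through C7, S9, O8, C1 and C6.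

The forecaster reasoned that sulfines are only moderately reactive dipoles. It judged the alkene to be unactivated apart from a weakly withdrawing oxazole ring. It expected a further cost from two heavily substituted centres forming where the geminal methyl groups meet a ring carbon. For the overall energy, it expected a downhill step that trades a weak carbon-sulfur pi bond and a carbon-carbon pi bond for two new sigma bonds. It expected part of that gain to be lost to the new ring and the cis-fused bicycle, and a little more to the conjugation lost between oxazole and alkene.

For the numbers that follow, the level is ωB97M-V/def2-TZVP//B3LYP-D3(BJ)/def2-SVP in the gas phase and the energies are given in electronic energy, unless something else is named; a barrier is counted from the separated molecules. The saddle point stands at a 21.1 kcal/mol barrier in electronic energy above the separated molecules at ωB97M-V/def2-TZVP//B3LYP-D3(BJ)/def2-SVP in the gas phase. The blind forecast of 23.0 kcal/mol for the barrier in electronic energy above the separated molecules at ωB97M-V/def2-TZVP//B3LYP-D3(BJ)/def2-SVP in the gas phase lies 1.9 kcal/mol over the calculated value and counts as a hit.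

The same saddle point can be quoted in other kinds of energy. Adding vibrations at their lowest level gives a 22.5 kcal/mol barrier in electronic energy with zero-point energy above the separated molecules at ωB97M-V/def2-TZVP//B3LYP-D3(BJ)/def2-SVP in the gas phase. The thermal correction gives a 21.8 kcal/mol barrier in enthalpy above the separated molecules at ωB97M-V/def2-TZVP//B3LYP-D3(BJ)/def2-SVP in the gas phase. The next kind gives a 36.6 kcal/mol barrier in free energy (harmonic, 1 atm) above the separated molecules at ωB97M-V/def2-TZVP//B3LYP-D3(BJ)/def2-SVP in the gas phase. The treatment of low modes after Grimme gives each vibration an entropy between that of a harmonic oscillator and that of a free rotor, the softer the vibration the closer to the rotor, while zero-point energy and enthalpy stay harmonic. That treatment gives a 37.1 kcal/mol barrier in free energy (low modes after Grimme, 1 atm) above the separated molecules at ωB97M-V/def2-TZVP//B3LYP-D3(BJ)/def2-SVP in the gas phase. A change of standard state gives a 34.7 kcal/mol barrier in free energy (harmonic, 1 M) above the separated molecules at ωB97M-V/def2-TZVP//B3LYP-D3(BJ)/def2-SVP in the gas phase. With both changes in place, the calculation arrives at a 35.2 kcal/mol barrier in free energy (low modes after Grimme, 1 M) above the separated molecules at ωB97M-V/def2-TZVP//B3LYP-D3(BJ)/def2-SVP in the gas phase.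

Where does the count begin? The calculation also has a 27.0 kcal/mol barrier in electronic energy above the complex of the two partners at ωB97M-V/def2-TZVP//B3LYP-D3(BJ)/def2-SVP in the gas phase. The same zero carries a 29.9 kcal/mol barrier in free energy (low modes after Grimme, 1 M) above the complex of the two partners at ωB97M-V/def2-TZVP//B3LYP-D3(BJ)/def2-SVP in the gas phase.

What remains is where the step leads. The path ends with a reaction energy of -22.2 kcal/mol in electronic energy between the minima at the two ends of the path at ωB97M-V/def2-TZVP//B3LYP-D3(BJ)/def2-SVP in the gas phase. The geometry method gives a reaction energy of -24.3 kcal/mol in electronic energy between the minima at the two ends of the path at B3LYP-D3(BJ)/def2-SVP in the gas phase. The separated species have a reaction energy of -30.5 kcal/mol in electronic energy between the separate, relaxed molecules of the two sides at ωB97M-V/def2-TZVP//B3LYP-D3(BJ)/def2-SVP in the gas phase. The blind forecast of -24.0 kcal/mol for the reaction energy in electronic energy between the separate, relaxed molecules of the two sides at ωB97M-V/def2-TZVP//B3LYP-D3(BJ)/def2-SVP in the gas phase lies 6.5 kcal/mol over the calculated value.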